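Let us begin with what the forecaster has in front of it: the structures, the bonds that change, the level, the medium and the question. It sees no length, no charge and no energy from the calculation. Partner A is `[CH2:6]=[O:1]`, which bears O1 and C6, and partner B is `[H]/N=[C:2](/C)[NH:7]C#N`, which bears C2 and N7.

We draw the change on the board. C6-N7 forms, C2-O1 forms, N7-C2 breaks, and C6-O1 drops to a single bond. Partner B carries a methyl group and an imine nitrogen on C2, and a cyano group on N7. In the product, C2 bears O1, and a methylene bridge links O1 to N7. The reacting atoms O1, C6, N7 and C2 form a ring of four atoms at the transition state.

The forecaster reasoned that poor orbital alignment in a four-membered passage would exact a price. It reasoned that the cyano group should lower the cost of breaking N7-C2. It expected N7 to stay nucleophilic enough to attack C6. The forecaster thought that stretching N7-C2 and losing the carbonyl pi bond would still have to be paid for. For the saddle point it expected N7-C2 to be clearly stretched and C6-N7 to be still fairly long. It pictured bond making and bond breaking as roughly balanced in a cyclic transition state, and it judged that this one would be central.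

Now we turn to the calculation. The saddle point has a single imaginary frequency of 522i cm-1. The new bond to nitrogen ends with a C6-N7 distance of 1.45 Å at the product end of the path, and the saddle point has a C6-N7 distance of 1.77 Å at the transition state. The forecast of 1.95 Å for C6-N7 came out 0.18 Å too long.

Across N7 sits the bond that breaks, with an N7-C2 distance of 1.42 Å at the reactant end of the path and then an N7-C2 distance of 2.02 Å at the transition state. The forecast of 1.75 Å for N7-C2 came out 0.27 Å too short.

The third contact runs from O1 to C2, with a C2-O1 distance of 2.12 Å and then a C2-O1 distance of 1.38 Å at the product end of the path.

Next we ask how much bond each contact carries. The charges are IAO charges and the bond orders are of Wiberg's kind, in the IAO basis, at B3LYP-D3(BJ)/def2-SVP. The saddle point shows a C6-N7 bond order of 0.56 at the transition state, a C2-O1 bond order of 0.22 and an N7-C2 bond order of 0.35. The carbonyl bond comes with a C6-O1 bond order of 1.41. C6-N7 has made 57% of its change in bond order, and C2-O1 has made 22% of its change in bond order. N7-C2 has made 66% of its change in bond order. The three forming and breaking bonds have made 48% of their change in bond order on average. The blind forecast that the transition state would be central holds: this is a central transition state. At the transition state, C2-O1 is less advanced than C6-N7, and along the path C2-O1 lags behind N7-C2. Along the path the bonds change in one stage.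

What about the electrons on their way between the partners? On the orbital side, the gap from the HOMO of partner B to the LUMO of partner A at B3LYP-D3(BJ)/def2-SVP, 6.2 eV, is smaller than the gap from the HOMO of partner A to the LUMO of partner B at B3LYP-D3(BJ)/def2-SVP, 7.1 eV. The oxygen O1 carries -0.35 e on O1 at the reactant end of the path and then -0.55 e on O1 at the transition state. Partner A has taken up 0.23 e of charge at the transition state.

That leaves the cost of the step, and we fix our terms for it here. The level is ωB97M-V/def2-TZVP//B3LYP-D3(BJ)/def2-SVP in the gas phase and the energies are given in electronic energy, unless something else is named; a barrier is counted from the complex of the two partners. For the step as a whole we have a reaction energy in electronic energy between the minima at the two ends of the path at ωB97M-V/def2-TZVP//B3LYP-D3(BJ)/def2-SVP in the gas phase that comes to -8.7 kcal/mol. Now the climb itself. With the saddle point and the minima on both sides kept as optimised at B3LYP-D3(BJ)/def2-SVP, the barrier in electronic energy above the complex of the two partners in the gas phase comes to 54.0 kcal/mol at B3LYP-D3(BJ)/def2-SVP, 56.1 kcal/mol at M06-2X/def2-TZVP and 56.4 kcal/mol at ωB97M-V/def2-TZVP. The blind forecast of 32.0 kcal/mol for the barrier in electronic energy above the complex of the two partners at ωB97M-V/def2-TZVP//B3LYP-D3(BJ)/def2-SVP in the gas phase came out 24.4 kcal/mol too low.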